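The forecaster of this case could see structures and nothing computed: the two drawn molecules, the list of bonds that change, the level and the medium, but no energy, no length and no charge. The step as drawn is `CC(C)c1ccc(/[C:1](=[N:9]\C)[N:4]=[N+:5]=[N-:8])cc1>>CC(C)c1ccc(-[c:1]2[n:9](C)[n:8][n:5][n:4]2)cc1`. On the left, C1 carries the para-isopropylphenyl group on one side and the azide chain N4, N5, N8 on the other, and it is doubly bonded to N9, which bears a methyl group. On the right, the atoms C1, N9, N8, N5 and N4 make up a five-membered ring, with the methyl group still on N9 and the aryl group still on C1. N9-N8 is the one bond that forms, and nothing on the list breaks. C1-N4, N9-C1 and N5-N8 appear on the list as changes of order. The isopropyl group lies outside the list altogether. The step drawn here, read from left to right, is an azide-tetrazole ring closure.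

The forecaster pictured the lone pair of N9 attacking the azide terminus N8. It assumed that the reactant as drawn would already be the productive form, with no cost for isomerization. The forecaster reasoned that the aryl group on C1 would raise the electron density on N9 and would help that attack. It also reasoned that the same group would stabilize the reactant through conjugation. It judged that the two effects would roughly cancel. The barrier should therefore look like that of a generic closure of this kind. For the geometry, the forecaster pictured the azide bending and the chain rotating until N8 approached N9. It expected the forming N9-N8 distance to lie short of the separation in the open chain and beyond the final ring bond. The forecaster reasoned that this distance would sit between the two ends of the path. It also expected a strong drive toward the ring. The forecaster concluded that the transition state should be neither early nor late but central.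

The calculation can now be taken question by question. The path has a single stage. The height of the barrier comes next, and its convention needs stating: energies are given in electronic energy at ωB97M-V/def2-TZVP//B3LYP-D3(BJ)/def2-SVP in the gas phase, unless something else is named, and a barrier is counted from the reactant at its lowest located minimum. The medium deserves a look ahead of the method. Going from the gas phase to a conductor-like polarizable continuum model of acetonitrile at B3LYP-D3(BJ)/def2-SVP, in electronic energy, moves the barrier, counted from the reactant at its lowest located minimum, by 0.6 kcal/mol, which counts as about the same. With the other model of that same medium, going from the gas phase to the SMD (solvation model based on density) continuum model of acetonitrile at B3LYP-D3(BJ)/def2-SVP, in electronic energy, lowers the barrier, counted from the reactant at its lowest located minimum, by 1.3 kcal/mol. For the second solvent, going from the gas phase to a conductor-like polarizable continuum model of toluene at B3LYP-D3(BJ)/def2-SVP, in electronic energy, moves the barrier, counted from the reactant at its lowest located minimum, by 0.3 kcal/mol, which counts as about the same. And with its other model, going from the gas phase to the SMD (solvation model based on density) continuum model of toluene at B3LYP-D3(BJ)/def2-SVP, in electronic energy, moves the barrier, counted from the reactant at its lowest located minimum, by 1.0 kcal/mol, which counts as about the same. The choice of method is the remaining matter for the barrier. Keeping the structures of the saddle point and of the minima on both sides as B3LYP-D3(BJ)/def2-SVP gave them, the barrier in electronic energy above the reactant at its lowest located minimum in the gas phase is 13.0 kcal/mol at B3LYP-D3(BJ)/def2-SVP, 14.6 kcal/mol at M06-2X/6-31G(d), 13.5 kcal/mol at PBE0-D3(BJ)/def2-SVP, 14.3 kcal/mol at ωB97X-D/def2-SVP and 13.8 kcal/mol at ωB97M-V/def2-TZVP. The blind forecast of 16.0 kcal/mol for the barrier in electronic energy above the reactant at its lowest located minimum at ωB97M-V/def2-TZVP//B3LYP-D3(BJ)/def2-SVP in the gas phase lies 2.2 kcal/mol over the calculated value. The closure as a whole carries a reaction energy of -23.6 kcal/mol in electronic energy between the separate, relaxed molecules of the two sides at ωB97M-V/def2-TZVP//B3LYP-D3(BJ)/def2-SVP in the gas phase.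

Geometry is the next matter, and the forming bond is the place to begin. The optimised structure has N9-N8 measuring 2.20 Å at the transition state. The forecast of 2.05 Å for N9-N8 is 0.15 Å shorter than the calculated value and counts as a hit. The closed ring has N9-N8 measuring 1.35 Å at the product end of the path.

Charges and bond orders remain. By bond order is meant the Wiberg bond order in the IAO basis, by charge the IAO charge, at B3LYP-D3(BJ)/def2-SVP. One end of the new bond shows a charge of -0.32 e on N9 at the reactant end of the path against a charge of -0.25 e on N9 at the transition state. The other end shows a charge of -0.14 e on N8 at the reactant end of the path against a charge of -0.08 e on N8 at the transition state. Of the three bonds that change in order, the structure on the saddle shows a bond order of 1.08 for C1-N4 and a bond order of 1.73 for N9-C1. Alongside them stands a bond order of 2.20 for N5-N8. The new bond itself has a bond order of 0.32 for N9-N8. N9-N8 has made 23% of its change in bond order. The blind forecast that the transition state would be central does not hold: this is an early transition state.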